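`COC(=O)C[C:2]#[N+:4][S-:3].FC(F)(F)[C:1]#[CH:8]>>COC(=O)C[c:2]1[n:4][s:3][cH:8][c:1]1C(F)(F)F`

`Fc1ccccc1[C:2]#[N+:4][S-:3].FC(F)(F)[C:1]#[CH:8]>>Fc1ccccc1-[c:2]1[n:4][s:3][cH:8][c:1]1C(F)(F)F`

Taken from left to right as drawn, the one reaction is a 1,3-dipolar cycloaddition of a nitrile sulfide to an alkyne and so is the other.

A single group changes between the two structures: C2 carries a (methoxycarbonyl)methyl group in the (methoxycarbonyl)methyl member and a 2-fluorophenyl group in the 2-fluorophenyl member. On the left-hand side of each reaction stand two molecules. One is the nitrile sulfide, a chain of C2, N4 and S3 with the triple bond C2-N4, a formal positive charge on N4 and a formal negative charge on S3. The other is an alkyne whose triple bond C1-C8 joins C1, the carbon with the trifluoromethyl group, to C8, the carbon with the hydrogen. The right-hand side of each reaction is one neutral molecule with a five-membered ring of three carbons, one nitrogen and one sulfur. In both members two bonds form: C2-C1 and S3-C8. The ring runs C2, N4, S3, C8, C1 and back to C2. Neither C2-N4 nor C1-C8 is drawn as a triple bond on the right-hand side: each is a ring bond there, and the formal charges on N4 and S3 are gone. The changed group sits directly on C2, one of the atoms whose bonds change, on both sides of each reaction. In the (methoxycarbonyl)methyl member a methylene carbon is the atom attached to C2, and the carbonyl carbon of the ester group is bonded to that methylene carbon. In the 2-fluorophenyl member a carbon of the benzene ring is attached to C2, and the fluorine stands on the ring carbon next to that one.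

The reaction energies compared come from the single level B3LYP-D3(BJ)/def2-SVP, for the gas phase; the same structures, optimised at B3LYP-D3(BJ)/def2-SVP, are used for both kinds of energy, and the harmonic frequencies come from that level; reaction energies are ranked with their signs, the more negative being the lower, and not ranked at 1.0 kcal/mol or less apart; either member's reaction energy is a difference between the separate, relaxed molecules of the two sides: right-hand side less left-hand side; each free energy is that of ideal gases at 1 atm and 298.15 K; both reactions join two molecules into one; the entropy lost with the free motion of two molecules enters only the free energy, with a plus sign. In electronic energy the (methoxycarbonyl)methyl member shows a reaction energy of -90.5 kcal/mol, the 2-fluorophenyl member one of -84.1 kcal/mol; the (methoxycarbonyl)methyl member's reaction energy is the lower of the two, by 6.4 kcal/mol. For the reaction energy in free energy the calculation returns -72.0 kcal/mol for the (methoxycarbonyl)methyl member and -66.3 kcal/mol for the 2-fluorophenyl member; the two differ by 5.7 kcal/mol, with the (methoxycarbonyl)methyl member the lower. The difference, the 2-fluorophenyl member's reaction energy less the (methoxycarbonyl)methyl member's, is itself a reaction energy: that of a formal exchange, the 2-fluorophenyl member's reaction run forwards and the (methoxycarbonyl)methyl member's run backwards. The shifts from electronic energy to free energy are +18.5 kcal/mol (the (methoxycarbonyl)methyl member) and +17.8 kcal/mol (the 2-fluorophenyl member); the difference reads +6.4 kcal/mol in electronic energy and +5.7 kcal/mol in free energy and so changes by 0.7 kcal/mol. For this class the count runs over 363 pairs, which draw on 281 reactions: 0.3 kcal/mol is the median size of a difference's change, 16.9 kcal/mol that of a reaction energy's shift; in eight pairs out of ten the change is 0.8 kcal/mol or less; 186 pairs can be ranked in electronic energy, and in free energy the ranking is unchanged in 170, reversed in none and lost, as too close, in 16; this pair was itself counted. If the pair is a new one of this class, the difference in free energy can be put equal to the one in electronic energy, a rule that is off by 0.8 kcal/mol or less eight times out of ten; in 170 of the 186 ranked pairs the lower member stays the same; the 0.3 kcal/mol of a difference compares with 16.9 kcal/mol for a reaction energy on its own: at least double; whether the harmonic treatment is right in itself, these counts do not say. The rule, applied to this pair, misses by 0.7 kcal/mol, within the 0.8 kcal/mol allowed; in electronic energy as in free energy, the lower reaction energy belongs to the (methoxycarbonyl)methyl member.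

How often such an estimate holds was counted on some computed cases of the class; for further cases it may hold less often.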